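The forecaster could see the two drawn structures, the bonds that change, and the fact that the reacting atoms close a ring of six atoms in a chair shape; it could see no energy, no length and no bond order from the calculation. The reactant is `[CH2:8]=[CH:4][CH2:10][O:5][c:3]1[cH:12][cH:1][cH:7][cH:6][c:2]1C`, an allyl aryl ether with a methyl group on the ring carbon next to the one that bears the oxygen. The product is `[CH2:10]=[CH:4][CH2:8][C@@:2]1(C)[CH:6]=[CH:7][CH:1]=[CH:12][C:3]1=[O:5]`, a cyclohexadienone in which that methyl-bearing carbon, C2, has become a quaternary centre. The whole change reads `C[c:2]1[c:3]([O:5][CH2:10][CH:4]=[CH2:8])[cH:12][cH:1][cH:7][cH:6]1>>C[C@@:2]1([CH2:8][CH:4]=[CH2:10])[C:3](=[O:5])[CH:12]=[CH:1][CH:7]=[CH:6]1`. Read off the drawings, C2-C8 forms and O5-C10 breaks. C3-O5 rises to a double bond, and so does C10-C4, while C4-C8 drops to a single bond. The allyl group is thereby turned end for end.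

From these structures the forecaster reasoned that the ring gives up its benzene character. It reasoned that the quaternary C2 cannot pass on to a phenol, so no later step should pay this cost back, but that is mistaken: only direct tautomerisation is blocked, and a Cope shift of the allyl group to the free para carbon can still lead to a phenol. The forecaster concluded that the product should lie near the ether in energy or somewhat above it. On the barrier, the forecaster argued that this loss and the methyl group at the terminus should push the climb above that of an ether lacking the methyl group. On the geometry, the forecaster pictured a saddle point in which bond breaking would run ahead of bond making. It thought that the oxygen end would be the better leaving partner and that the ring would resist a fourth substituent at C2. The forming bond was therefore expected to stay long, and the breaking bond was expected to be clearly stretched yet the shorter of the two. On the position, the forecaster held that a product without a gain in energy should move the saddle point toward the middle of the path, and it thought that the ring would keep it from lying near the product.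

The calculation speaks to the geometry with two lengths. The saddle point shows C2-C8 at 2.25 Å and O5-C10 at 2.17 Å at the transition state. For comparison, the path has O5-C10 at 1.42 Å at the reactant end of the path and C2-C8 at 1.58 Å at the product end of the path. How far each bond has come is a matter of bond orders, and here by bond order is meant the Wiberg bond order in the IAO basis, by charge the IAO charge, at B3LYP-D3(BJ)/def2-SVP. The calculation finds a C2-C8 bond order of 0.34 at the transition state and an O5-C10 bond order of 0.28. Expressed as progress, C2-C8 has covered 37% of the way to its product bond order, and O5-C10 has covered 71% of the way to its product bond order. As for the sequence, along the path O5-C10 changes before C2-C8, and the path runs in one stage. For the pair of bonds, on average the two forming and breaking bonds stand at 54% of their change in bond order at the transition state.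

The energies need a convention: barriers are counted from the reactant at its lowest located minimum; unless something else is named they are given in electronic energy, in the gas phase, at ωB97M-V/def2-TZVP//B3LYP-D3(BJ)/def2-SVP. The calculation gives a 40.8 kcal/mol barrier in electronic energy above the reactant at its lowest located minimum at ωB97M-V/def2-TZVP//B3LYP-D3(BJ)/def2-SVP in the gas phase. For the step as a whole it gives a reaction energy of 10.2 kcal/mol in electronic energy between the separate, relaxed molecules of the two sides at ωB97M-V/def2-TZVP//B3LYP-D3(BJ)/def2-SVP in the gas phase. Across the functionals, the same saddle point gives a barrier in electronic energy above the reactant at its lowest located minimum in the gas phase of 34.8 kcal/mol at B3LYP-D3(BJ)/def2-SVP, 42.1 kcal/mol at M06-2X/def2-TZVP, 36.5 kcal/mol at PBE0-D3(BJ)/def2-TZVP, 43.5 kcal/mol at ωB97M-V/def2-SVP and 40.8 kcal/mol at ωB97M-V/def2-TZVP.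

The verdicts can now be taken guess by guess. On the forming bond, the blind forecast of 2.25 Å for C2-C8 at the transition state came out exactly right, which counts as a hit. On the breaking bond, the forecast of 2.00 Å for O5-C10 came out 0.17 Å too short. On the place of the saddle point along the path, the blind forecast that the transition state would be central holds: this is a central transition state. On the height of the climb, the blind forecast of 35.0 kcal/mol for the barrier in electronic energy above the reactant at its lowest located minimum at ωB97M-V/def2-TZVP//B3LYP-D3(BJ)/def2-SVP in the gas phase came out 5.8 kcal/mol too low.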